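Bonds to make and break in `C/[CH:9]=[CH:6]/C.C[NH:3][CH:2]=O>>C[C@H:9]([CH:2]=O)[C@H:6](C)[NH:3]C`: C2-C9 and N3-C6 form, N3-C2 breaks. In this step a carbon-carbon bond forms, a carbon-nitrogen bond forms, a carbon-nitrogen bond breaks and a carbon-carbon double bond becomes a single bond; the steps of its class, steps that start from two molecules, taken from a public data set and computed anew, all share this pattern of bonds between the same elements. The class takes in which changing bonds share an atom and leaves out all else in a structure; in size the members go up to 10 non-hydrogen atoms.

The alkene is a butene drawn trans, with its double bond between C9 and C6; each of those two carbons bears one methyl group and one hydrogen. The other molecule is methylformamide, a secondary amide. Its carbonyl carbon C2 bears the oxygen, one hydrogen and N3, and N3 bears a methyl group and one hydrogen besides. The amide bond N3-C2 is the one that is lost, which parts a formyl unit from a methylamino unit. These two units add across the alkene, and C9-C6 drops to a single bond. At the saddle point the reacting atoms C2, N3, C6 and C9 form a ring of four atoms. In the product, an open chain, C9 now bears the formyl group, a methyl group and a hydrogen, while C6 bears the methylamino group, a methyl group and a hydrogen. That makes it an aldehyde with a secondary amine on the β carbon, and C9 and C6 are both drawn as stereocentres.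

Geometries from B3LYP-D3(BJ)/def2-SVP; on them electronic energies in the gas phase, barriers from the separated molecules. -0.8 kcal/mol: by so much this step's barrier moves from M06-2X/def2-TZVP, 58.9 kcal/mol, to ωB97M-V/def2-TZVP, 58.1 kcal/mol. Among the 217 steps of its class computed alike the median move is -0.9 kcal/mol; between -2.0 kcal/mol and +0.2 kcal/mol lie eight of ten: this step lies inside that span. Here the allowance outweighs the class's median move, -0.9 kcal/mol; for a next step computed alike expect the barrier at ωB97M-V/def2-TZVP within 1.1 kcal/mol of its barrier at M06-2X/def2-TZVP plus the class's median: it held in eight of ten or more of these steps. This step's own barriers, 58.9 kcal/mol at M06-2X/def2-TZVP and 58.1 kcal/mol at ωB97M-V/def2-TZVP, differ by 0.8 kcal/mol; adding the median gives 58.0 kcal/mol and leaves 0.1 kcal/mol: within the allowance. The 217 steps counted include this step.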